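`[H]/[N:9]=[CH:8]/[C:6](C)=[C:2]=C.[H]/N=[CH:3]\N`

The ring of reacting atoms at the saddle point has six members, C2, C3, H3, N9, C8 and C6, all read off this reaction: `[H]/[N:9]=[CH:8]/[C:6](C)=[C:2]=C.[H]/N=[CH:3]\N>>[H]/N=[C:3](\N)[C:2](=C)/[C:6](C)=[CH:8]\[NH2:9]`. The bonds that change in this step: a carbon-carbon bond forms, a hydrogen-nitrogen bond forms, a carbon-hydrogen bond breaks, a carbon-carbon single bond becomes a double bond, a carbon-carbon double bond becomes a single bond and a carbon-nitrogen double bond becomes a single bond; the members of its class, steps that start from two molecules, drawn from a public data set and recomputed here, share this pattern. Of a structure only the changing bonds, and which of them have an atom in common, decide on membership; 9 non-hydrogen atoms is the largest member's size. The left-hand molecule is an allene with an imine on one end. C6 carries a methyl group and the imine carbon C8, which bears one hydrogen and is double-bonded to N9, and N9 bears one hydrogen of its own. C2 is the central allene carbon, double-bonded to C6 on one side and to a methylene end on the other. The right-hand molecule is formamidine: C3 bears H3, an imino group and an amino group. Now the changes, by label. C3-C2 forms and joins the two molecules at the central allene carbon. C3-H3 breaks and N9-H3 forms, which places H3 on the nitrogen of the other molecule. C8-N9 drops to a single bond, C6-C8 rises to a double bond and C2-C6 drops to a single bond. What is new in the product: C3 bears C2 in place of H3, N9 is an amino group on C8, and C6 is double-bonded to C8. B3LYP-D3(BJ)/def2-SVP for energies, geometries and harmonic frequencies alike, ideal gases at 298.15 K and 1 atm each; in this class two molecules meet at the saddle point, and barriers count from the separated molecules. Zero-point energy, thermal enthalpy and entropy all change on the way up; the first two changes, and minus the temperature times the third, make the electronic barrier a free energy of activation. This step's barrier: 31.3 kcal/mol in electronic energy, 42.1 kcal/mol in free energy; the correction is +10.8 kcal/mol. +13.3 kcal/mol is the entropy term by itself: where two molecules moved and turned freely, one unit does so at the saddle point, and the rest has become vibration. In the 48 steps counted for this class the median correction is +10.1 kcal/mol, four in five from +8.0 kcal/mol to +11.2 kcal/mol; this step's correction lies inside that range. With only the electronic barrier of a further step in hand: add 10.1 kcal/mol, keep 2.1 kcal/mol as margin; at least four of five counted steps lay inside. Checked on this step itself: 41.4 kcal/mol from the rule, 42.1 kcal/mol from the calculation, a distance of 0.7 kcal/mol, inside the margin. With the geometries unchanged, a better level, ωB97M-V/def2-TZVP, gives this step an electronic barrier of 39.7 kcal/mol.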